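`C[C:3](=[CH:5][CH-:10][N+:1](C(F)F)=[CH2:2])[CH3:9]`

Start with the two bonds that decide this case, H9-C2, which has to be made, and H9-C9, which has to be broken, in this reaction: `C[C:3](=[CH:5][CH-:10][N+:1](C(F)F)=[CH2:2])[CH3:9]>>C[C:3](/[CH:5]=[CH:10]\[N:1](C(F)F)[CH3:2])=[CH2:9]`. As drawn, from left to right, this step is a [1,6] shift of hydrogen from a methyl group, cis to the dipole on the far carbon of the vinyl group, to the methylene end of a vinyl azomethine ylide, giving an N-methyl-1-aminodiene. What stands on the left? It is the vinyl azomethine ylide `[CH2:2]=[N+:1]([CH-:10][CH:5]=[C:3](C)[CH3:9])C(F)F`, a neutral molecule drawn with two formal charges, plus on N1 and minus on C10. And on the right? You have the aminodiene `[CH2:9]=[C:3](C)/[CH:5]=[CH:10]\[N:1]([CH3:2])C(F)F`, drawn with no formal charge on any atom. How do you get the number in the name of the shift? Count along C9, C3, C5, C10, N1 and C2, and you reach six atoms, with H9 on the first of them on the left and on the last of them on the right. What has to happen to the rest of the chain? With H9 on it, C2 is a methyl group on N1, and N1-C2 drops to a single bond. C9 is a terminal methylene group on the right: C9-C3 rises to a double bond, and C3-C5 drops to a single bond. C5-C10 rises to a double bond, drawn with C3 and N1 cis across it. What else sits at the reacting atoms? N1 carries the difluoromethyl group, and C3 carries the other methyl group. For both reaction energies the reactant side's energy is taken off the product side's: a difference between the reactant and the product, each at its lowest located minimum; the class is one in which one molecule becomes another; geometries, harmonic frequencies and energies are all computed at B3LYP-D3(BJ)/def2-SVP in the gas phase. The electronic reaction energy of this step, -27.5 kcal/mol, becomes -26.1 kcal/mol with zero-point energy: the correction amounts to +1.4 kcal/mol. Every vibration keeps some energy even at absolute zero, its zero-point energy, and the correction is the change of that energy; as many molecules leave as entered, and what changes is how stiff the vibrations are. Class aside, over 17,607 computed steps in which one molecule becomes another, none larger than 26 non-hydrogen atoms, the corrections have their median at 0.0 kcal/mol; -0.9 kcal/mol to +1.9 kcal/mol holds four in five; for any such step of a class not counted here the rule by the count of molecules lets the electronic reaction energy stand as the estimate; margin 1.9 kcal/mol. In this class by itself 127 steps are counted: a median correction of +1.0 kcal/mol, with four in five from +0.6 kcal/mol to +1.6 kcal/mol; the step told here stands inside that range. The class's rule gives a further step's reaction energy with zero-point energy as its electronic reaction energy plus 1.0 kcal/mol, and its margin is 0.6 kcal/mol, that range's farthest reach from its median, which covers at least four in five of the counted steps; neither margin says how accurate a reaction energy is at this level: each measures the spread of the correction; 0.6 kcal/mol on a median correction of 1.0 kcal/mol: more than half: what the class adds for a further step is the direction of the correction more than a number. Worked on this step, the rule by the count of molecules keeps -27.5 kcal/mol; the calculation has -26.1 kcal/mol; the two lie 1.4 kcal/mol apart, inside the count's margin of 1.9 kcal/mol. The class's rule on this step: -27.5 kcal/mol plus 1.0 kcal/mol gives -26.5 kcal/mol, which lies 0.4 kcal/mol from the computed -26.1 kcal/mol, inside the class's margin of 0.6 kcal/mol; on this step the class's rule is the closer of the two.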